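How high is the barrier when a ruthenium catalyst hands hydrogen to a ketone? Here is the step, with a benzyl pyrrole fused to a lactam ring as the substrate and a ruthenium hydride as the reagent: `O=C1NCC[C:6](=[O:3])c2ccn(Cc3ccccc3)c21.[RuH:5]<-1<-2<-3<-4<-5<-6(<-[c]7(C)[cH]1[c]5([cH]4[c]3(C)[cH]27)C)[O]CC[NH:1]6C>>O=C1NCC[C@H:6]([OH:3])c2ccn(Cc3ccccc3)c21.[Ru:5]1<-2<-3<-4<-5<-6(<-[cH]7[c]6(C)[cH]2[c]3([cH]5[c]74C)C)[O]CC[N:1]1C`. The step is the reduction of a carbonyl group by a ruthenium hydride and the amine bound beside it. Take the substrate first: the ketone, C6 and O3, hangs on the pyrrole ring and forms part of the lactam ring, and the benzyl group sits on the pyrrole nitrogen. On the catalyst, H5 sits on Ru5, and H1 sits on N1, which also carries a methyl group. The origin of both geometries and energies is OrbMol v2 (a neural network potential). An arrow in the drawing marks a ligand atom that lends electrons to the metal, and neighbouring carbons with arrows are held side-on as one unit. In the starting complex Ru5 bears mesitylene and an amino alkoxide. An ethylene bridge joins N1 to the alkoxide oxygen, and both atoms sit on Ru5, giving a chelate ring. By the drawing, C6-H5 and O3-H1 form, and Ru5-H5 and N1-H1 break.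

The drawing leaves some questions open. Do the partners part company along the way? How far has each hydrogen travelled at the barrier? Do both hydrogens go in one passage, or does the hydride go first?

The two drawn molecules form a single complex at the start and at the end. No bond lengths are given for the start and the end, as too few were checked. Now for the geometry at the barrier. Ru5-H5 is 1.87 Å at the top of the barrier, and C6-H5 is 1.30 Å at the top of the barrier. At the top of the barrier N1-H1 measures 1.08 Å, and O3-H1 is 1.53 Å at the top of the barrier. O3-C6 comes to 1.30 Å at the top of the barrier. Ru5-N1 reads 2.13 Å at the top of the barrier. The angle Ru5-H5-C6 is 155° at the top of the barrier, and the angle N1-H1-O3 measures 169° at the top of the barrier. A stop on the way, at an ion pair in which only the hydride has moved, is not ruled out by this method, and it would mean a second saddle point. In the final form the drawing carries a secondary alcohol at C6, with one configuration set there, and N1 sits on Ru5 as a metal amide with its methyl group.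

OrbMol v2 imitates ωB97M-V/def2-TZVPD, and a small network trained at this level on like steps corrected the electronic energies. Electronic energies hold no zero-point energy, and a hydrogen moves in this step. Counting starts at the starting minimum, with gas-phase electronic energy. The step passes through a saddle point 16.4 kcal/mol above the start. Only one starting arrangement and conformer of the partners was followed. The step ends 3.0 kcal/mol above its start, and the final form faces a barrier that comes to 13.4 kcal/mol for the way back.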